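How far does the barrier of this step differ from level to level, if the geometries stay as they are?

Start with the ring in which the bonds change, and with the step as drawn: `[N-:2]=[N+:9]=[O:4].C[C:6](C)=[CH:8]C1CC1>>C[C:6]1(C)[N:2]=[N:9][O:4][C@H:8]1C1CC1`. At the saddle point the reacting atoms N2, N9, O4, C8 and C6 form a ring of five atoms. N2 and O4 are the two ends of `[N-:2]=[N+:9]=[O:4]`, with N9 between them. C6 and C8 are the two carbons of the double bond in `C[C:6](C)=[CH:8]C1CC1`; C6 carries two methyl groups, and C8 carries a hydrogen and a three-membered carbon ring. As drawn, from left to right, this step is a 1,3-dipolar cycloaddition of nitrous oxide to an alkene.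

Two bonds form, O4-C8 and N2-C6. C8-C6 drops to a single bond, and O4-N9 drops to a single bond.

The saddle point and the minima on both sides were optimised at B3LYP-D3(BJ)/def2-SVP, and every other level is a single point on those geometries. So two questions stand open. How far does each single point shift the barrier, and in which direction? How high is the barrier at each level?

For all that comes, unless the sentence names something else, read every energy as electronic energy at B3LYP-D3(BJ)/def2-SVP in the gas phase and every barrier as measured from the separated molecules.

Take the shifts one level at a time, starting with this one: from B3LYP-D3(BJ)/def2-SVP to B3LYP/6-31G(d)//B3LYP-D3(BJ)/def2-SVP the barrier, counted from the separated molecules, rises by 4.2 kcal/mol; both barriers are in electronic energy in the gas phase. The next single point brings in another functional on the basis set of the optimisation: from B3LYP-D3(BJ)/def2-SVP to PBE0-D3(BJ)/def2-SVP//B3LYP-D3(BJ)/def2-SVP the barrier, counted from the separated molecules, moves by 0.9 kcal/mol: the two values count as about the same; both barriers are in electronic energy in the gas phase. One more functional on that basis set comes next: from B3LYP-D3(BJ)/def2-SVP to ωB97X-D/def2-SVP//B3LYP-D3(BJ)/def2-SVP the barrier, counted from the separated molecules, rises by 4.8 kcal/mol; both barriers are in electronic energy in the gas phase. The final single point changes both functional and basis set: from B3LYP-D3(BJ)/def2-SVP to M06-2X/def2-TZVP//B3LYP-D3(BJ)/def2-SVP the barrier, counted from the separated molecules, rises by 8.7 kcal/mol; both barriers are in electronic energy in the gas phase.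

Now the barriers themselves, in that order. The calculation starts with a 23.4 kcal/mol barrier in electronic energy above the separated molecules at B3LYP-D3(BJ)/def2-SVP in the gas phase. The first single point gives a 27.6 kcal/mol barrier in electronic energy above the separated molecules at B3LYP/6-31G(d)//B3LYP-D3(BJ)/def2-SVP in the gas phase. Next stands a 24.3 kcal/mol barrier in electronic energy above the separated molecules at PBE0-D3(BJ)/def2-SVP//B3LYP-D3(BJ)/def2-SVP in the gas phase. Then comes a 28.2 kcal/mol barrier in electronic energy above the separated molecules at ωB97X-D/def2-SVP//B3LYP-D3(BJ)/def2-SVP in the gas phase. The final single point gives a 32.1 kcal/mol barrier in electronic energy above the separated molecules at M06-2X/def2-TZVP//B3LYP-D3(BJ)/def2-SVP in the gas phase.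

And what separates the two sides of the step, once the ring is closed? For the optimised minima the calculation has a -8.3 kcal/mol reaction energy in electronic energy between the separate, relaxed molecules of the two sides at B3LYP-D3(BJ)/def2-SVP in the gas phase. The first single point gives a -6.7 kcal/mol reaction energy in electronic energy between the separate, relaxed molecules of the two sides at B3LYP/6-31G(d)//B3LYP-D3(BJ)/def2-SVP in the gas phase. Next stands a -12.8 kcal/mol reaction energy in electronic energy between the separate, relaxed molecules of the two sides at PBE0-D3(BJ)/def2-SVP//B3LYP-D3(BJ)/def2-SVP in the gas phase. Then comes a -13.2 kcal/mol reaction energy in electronic energy between the separate, relaxed molecules of the two sides at ωB97X-D/def2-SVP//B3LYP-D3(BJ)/def2-SVP in the gas phase. The final single point gives a -11.6 kcal/mol reaction energy in electronic energy between the separate, relaxed molecules of the two sides at M06-2X/def2-TZVP//B3LYP-D3(BJ)/def2-SVP in the gas phase.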